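Here is the step on the board, and read it with me from left to right: `[H]/N=C\[C:5](=[C:1]=C)[CH2:9][C:2](N)=O>>[H]/N=C\[C:5]([C:1](=C)[C:2](N)=O)=[CH2:9]`. The forecaster pictured a thermal shift of the carboxamide group across an allyl-type unit made of C9, C5 and C1. Now check the drawing for yourself. C2, the carbon of the amide carbonyl, is bonded to the methylene carbon C9. C9 is joined to C5, and C5 is double-bonded to C1, the central carbon of the allene. C5 also carries the imine group. Across the arrow, C2-C9 breaks, a new bond C2-C1 forms, C5-C9 rises to a double bond and C1-C5 drops to a single bond. You end with a diene that bears the imine group on C5 and the amide group on C1.

What barrier would you put on that? The forecaster reasoned that C2, C9, C5 and C1 would pass through a four-membered cyclic arrangement with two partial carbon-carbon bonds, and that such an arrangement would be costly. It thought the carbonyl group would let C2 keep partial bonding to both ends at once, which would spare some of the cost of a plain alkyl shift. The forecaster argued that donation from the amide nitrogen should make C2 less electrophilic and should add slightly to the cost of the new bond. It concluded that the barrier would lie somewhat below that of a plain alkyl shift.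

And the look of the transition state? The forecaster judged that the product should be considerably more stable than the reactant, with conjugation running from the carbonyl to the imine. It inferred that the transition state should be early. The forecaster expected C2-C9 to be moderately stretched at that point and C2-C1 to be longer still.

Now let us turn to the calculation. What follows is electronic energy at ωB97M-V/def2-TZVP on geometries from B3LYP-D3(BJ)/def2-SVP in the gas phase wherever nothing else is named, with each barrier counted from the minimum at the reactant end of the path. How high is the climb? The calculation gives a barrier of 87.1 kcal/mol in electronic energy above the minimum at the reactant end of the path at ωB97M-V/def2-TZVP//B3LYP-D3(BJ)/def2-SVP in the gas phase. The blind forecast of 38.0 kcal/mol for the barrier in electronic energy above the minimum at the reactant end of the path at ωB97M-V/def2-TZVP//B3LYP-D3(BJ)/def2-SVP in the gas phase was 49.1 kcal/mol too low. How many stages are there on the way over? The path has a single stage. And where does the step end? It closes with a reaction energy of -9.0 kcal/mol in electronic energy between the minima at the two ends of the path at ωB97M-V/def2-TZVP//B3LYP-D3(BJ)/def2-SVP in the gas phase.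

Next, look at the geometry, beginning with the bond that breaks. For C2-C9 the optimised structures have a C2-C9 distance of 1.54 Å at the reactant end of the path and a C2-C9 distance of 2.15 Å at the transition state. The forecast of 2.05 Å for C2-C9 was 0.10 Å too short, which counts as a hit. What about the bond that forms? For C2-C1 the optimised structures have a C2-C1 distance of 1.52 Å at the product end of the path and a C2-C1 distance of 2.08 Å at the transition state. The forecast of 2.25 Å for C2-C1 was 0.17 Å too long.

Before you judge the saddle point, you need one definition. By bond order is meant the Wiberg bond order in the IAO basis, by charge the IAO charge, at B3LYP-D3(BJ)/def2-SVP. The two bonds to C2 show a C2-C1 bond order of 0.34 at the transition state and a C2-C9 bond order of 0.32. The remaining two bonds of the ring show a C5-C9 bond order of 1.27 and a C1-C5 bond order of 1.27.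

Where does the charge sit? Put each atom's two values side by side. C2 has a charge of 0.43 e on C2 at the reactant end of the path and a charge of 0.48 e on C2 at the transition state. C9 has a charge of -0.29 e on C9 at the reactant end of the path and a charge of -0.39 e on C9 at the transition state. C1 has a charge of 0.03 e on C1 at the reactant end of the path and a charge of -0.14 e on C1 at the transition state.

So how far have the bonds come at the saddle point? C2-C1 has covered 34% of the way to its product bond order, and C2-C9 has covered 66% of the way to its product bond order. The two forming and breaking bonds have made 50% of their change in bond order on average. The blind forecast that the transition state would be early does not hold: the saddle point is central.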